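Look first at what sits on the reacting atoms. The dipole `[CH:1]#[N+:7][NH-:2]` is a chain of three heavy atoms: C1 carries one hydrogen, N7 in the middle carries the formal positive charge, and N2 carries one hydrogen and the formal negative charge. The alkene `CC(C)(C)[CH:8]=[CH2:3]` has a plain methylene end, C3, and a carbon C8 that bears the tert-butyl group. Which bonds must appear? C1-C3 forms and N2-C8 forms, and you get `CC(C)(C)[C@@H:8]1[NH:2][N:7]=[CH:1][CH2:3]1`, where the tert-butyl carbon is joined to the ring nitrogen that carries the hydrogen. At the saddle point the reacting atoms form a ring of five atoms.

What would you say about the energies with the structures alone? The forecaster reasoned that the parent dipole should be reactive, since it has no aryl groups to steady it. It thought that the alkene is unactivated, so the orbital gap should be middling. The main cost was expected to be the bending of the linear dipole, with a further cost expected from the tert-butyl group. For the reaction energy the forecaster argued that one pi bond and a high-energy dipole are traded for two sigma bonds, so the step should release much energy.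

Now you need a convention: the level is ωB97M-V/def2-TZVP//B3LYP-D3(BJ)/def2-SVP in the gas phase and the energies are given in electronic energy, unless something else is named; a barrier is counted from the separated molecules. In that convention the calculation gives a barrier in electronic energy above the separated molecules at ωB97M-V/def2-TZVP//B3LYP-D3(BJ)/def2-SVP in the gas phase that comes to 7.8 kcal/mol. On the height of the saddle point, the blind forecast of 12.0 kcal/mol for the barrier in electronic energy above the separated molecules at ωB97M-V/def2-TZVP//B3LYP-D3(BJ)/def2-SVP in the gas phase was 4.2 kcal/mol too high. The product side lies at a reaction energy in electronic energy between the separate, relaxed molecules of the two sides at ωB97M-V/def2-TZVP//B3LYP-D3(BJ)/def2-SVP in the gas phase that comes to -69.3 kcal/mol. The blind forecast of -53.0 kcal/mol for the reaction energy in electronic energy between the separate, relaxed molecules of the two sides at ωB97M-V/def2-TZVP//B3LYP-D3(BJ)/def2-SVP in the gas phase was 16.3 kcal/mol too high.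

Is that the only barrier you can quote for this saddle point? Walk through the kinds of energy. Zero-point energy is the vibrational energy that a molecule keeps even in its lowest vibrational state. With it you find a barrier in electronic energy with zero-point energy above the separated molecules at ωB97M-V/def2-TZVP//B3LYP-D3(BJ)/def2-SVP in the gas phase that comes to 9.1 kcal/mol. Next comes a barrier in enthalpy above the separated molecules at ωB97M-V/def2-TZVP//B3LYP-D3(BJ)/def2-SVP in the gas phase that comes to 8.4 kcal/mol. The free energy is another matter: going from electronic energy to free energy (harmonic, 1 atm) at B3LYP-D3(BJ)/def2-SVP in the gas phase raises the barrier, counted from the separated molecules, by 13.0 kcal/mol. With the low modes treated separately you read a barrier in free energy (low modes after Grimme, 1 atm) above the separated molecules at ωB97M-V/def2-TZVP//B3LYP-D3(BJ)/def2-SVP in the gas phase that comes to 21.0 kcal/mol. Change the standard state and you have a barrier in free energy (low modes after Grimme, 1 M) above the separated molecules at ωB97M-V/def2-TZVP//B3LYP-D3(BJ)/def2-SVP in the gas phase that comes to 19.1 kcal/mol.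

And from where do you count? The two partners can form a complex, and from there the climb is a barrier in electronic energy above the complex of the two partners at ωB97M-V/def2-TZVP//B3LYP-D3(BJ)/def2-SVP in the gas phase that comes to 12.4 kcal/mol. In free energy the same starting point yields a barrier in free energy (low modes after Grimme, 1 atm) above the complex of the two partners at ωB97M-V/def2-TZVP//B3LYP-D3(BJ)/def2-SVP in the gas phase that comes to 14.3 kcal/mol. For the distance between the two zeros at the geometry level, counted from the complex of the two partners the barrier in electronic energy at B3LYP-D3(BJ)/def2-SVP in the gas phase is 6.6 kcal/mol higher than counted from the separated molecules. The depth of the complex is no sharp number here: in a double-zeta basis close partners borrow each other's basis functions, and that lowers both the complex and the transition state by a few kcal/mol against the separated molecules.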